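`C[C:8](C)=[N+:4]=[N-:3].CC[C:1]#[C:2]C>>CC[C:1]1=[C:2](C)[N:3]=[N:4][C:8]1(C)C`

`C[C:8](C)=[N+:4]=[N-:3].C[C:2]#[C:1]CO>>C[C:8]1(C)[N:4]=[N:3][C:2](C)=[C:1]1CO`

The two reactions drawn here belong to one class: read from left to right, each is a 1,3-dipolar cycloaddition of a diazo compound to an alkyne.

One change separates the two structures: the ethyl member has an ethyl group on C1, and the hydroxymethyl member has a hydroxymethyl group there, a hydroxyl in the place of the ethyl group's end methyl. C1 is one of the two alkyne carbons, and the changed group sits directly on this atom, which gains a bond. Everything else is shared. The diazo compound is the same in both: C8 carries two methyl groups and is double-bonded to N4, and N4 is double-bonded to the terminal N3, with the positive formal charge on N4 and the negative one on N3. The other alkyne carbon, C2, carries a methyl group in both alkynes. Two bonds form: C8-C1 and N3-C2. No bond is drawn as breaking outright. C8-N4 drops to a single bond, and C1-C2, triple in each alkyne, is drawn double in each product. Each product is a neutral five-membered ring of C1, C2, N3, N4 and C8, with N3 and N4 doubly bonded and C8 holding its two methyl groups. The ethyl or hydroxymethyl group stays on C1, and the methyl group stays on C2.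

The geometries come from B3LYP-D3(BJ)/def2-SVP for both levels; the kind of energy and the medium stay the same throughout: electronic energy, in the gas phase; the zero of both barriers is the separated molecules; a gap is called only where it is larger than 1.0 kcal/mol.

At M06-2X/def2-TZVP one finds a barrier of 17.5 kcal/mol for the ethyl member and of 15.4 kcal/mol for the hydroxymethyl member, a gap of 2.1 kcal/mol with the hydroxymethyl member as the lower.

At ωB97M-V/def2-TZVP, the ethyl member has a barrier of 15.4 kcal/mol and the hydroxymethyl member one of 13.6 kcal/mol: the two lie 1.8 kcal/mol apart, and the hydroxymethyl member has the lower barrier.

With the change of level the ethyl member's barrier moves by -2.1 kcal/mol and the hydroxymethyl member's by -1.8 kcal/mol; the gap between the two, counted as the hydroxymethyl member's barrier less the ethyl member's, changes from -2.1 kcal/mol to -1.8 kcal/mol, by 0.3 kcal/mol.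

Across 412 counted pairs of 386 reactions in this class, barriers move by 1.7 kcal/mol in the median, gaps by 0.2 kcal/mol, each taken without its sign; in eight of ten pairs the gap moves by 0.5 kcal/mol at most; of the 314 pairs whose gap is called at M06-2X/def2-TZVP, the order at ωB97M-V/def2-TZVP is the same in 297, the reverse in none and too close to call in 17; this pair is among those counted.

For a further pair of this class, what the gap is at M06-2X/def2-TZVP serves as the estimate at ωB97M-V/def2-TZVP, and eight of ten stay within 0.5 kcal/mol of that; a single barrier is another matter: its median move, 1.7 kcal/mol, is at least twice the gap's, 0.2 kcal/mol; the 0.5 kcal/mol comes from the spread of the gaps' moves and says nothing of the error of either level.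

This pair's own move of the gap, 0.3 kcal/mol, lies within the 0.5 kcal/mol that covers eight cases of ten; the order of the two holds, with the hydroxymethyl member the lower at M06-2X/def2-TZVP as at ωB97M-V/def2-TZVP.

How often such an estimate holds was counted on some computed cases of the class; for further cases it may hold less often.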